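A: Read the drawn reactant, `C#C[CH:5]([C:8]#[CH:6])[CH2:4][OH:1]`. C5 carries two ethynyl groups and the hydroxymethyl group. One ethynyl group is the pair C8 and C6, with C6 as the terminal carbon; the other takes no part. C4 is the methylene carbon, and O1 on it bears H1.

B: And the products?

A: `C#C[CH:5]=[C:8]=[CH2:6]` beside `[O:1]=[CH2:4]`. Between the two pictures C6-H1 forms, while O1-H1 breaks and C4-C5 breaks. O1-C4 rises to a double bond, C5-C8 rises to a double bond, and the triple bond C8-C6 drops to a double bond. The reacting atoms H1, O1, C4, C5, C8 and C6 make a ring of six atoms at the transition state.

B: What would one expect from the structures alone?

A: The forecaster reasoned that two strong bonds are partly broken at the transition state, and that the payback from the new bond to hydrogen and the new pi bonds should arrive late. It reasoned that a linear alkyne carbon must bend to accept hydrogen, and that the cumulated product should add to the cost. The forecaster thought the spectator ethynyl group on C5 would conjugate with the developing unsaturation and ease the climb somewhat. For the geometry it expected the carbon-carbon cleavage to be further along than the loss of the oxygen-hydrogen bond, with the hydrogen expected to sit closer to oxygen than to carbon.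

The energies at ωB97X-D3/def2-TZVP are electronic energies with zero-point energy in the gas phase, each side as the set optimised it, the molecules of a side together as one complex: the energies and the saddle point come from the data set of Grambow, Pattanaik and Green, which checked that the motion of the imaginary mode fits the bonds that change and reports no path followed down from the saddle point. Ours, at B3LYP-D3(BJ)/def2-SVP on the set's geometries, are the bond orders (Wiberg, IAO basis), the IAO charges and any energy named at that level.

B: How long are the three bonds at the saddle point?

A: The optimised structure has 1.33 Å for C6-H1 and 1.26 Å for O1-H1 and 2.09 Å for C4-C5 at the transition state. For reference, the same two breaking bonds appear as O1-H1 measuring 0.96 Å in the reactant and C4-C5 measuring 1.55 Å.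

B: So the two lengths that were forecast?

A: For the bond to hydrogen, the blind forecast of 1.25 Å for O1-H1 at the transition state is 0.01 Å shorter than the calculated value and counts as a hit. The forecast of 2.05 Å for C4-C5 is 0.04 Å shorter than the calculated value and counts as a hit.

B: How far has each bond come?

A: In shares of bond order, O1-H1 has made 53% of its change in bond order, and C4-C5 has made 57% of its change in bond order. The bond orders themselves: the bond order of O1-H1 at the transition state, 0.41, and that of C4-C5, 0.41, are about the same. On the comparison of these two bonds, the blind forecast that C4-C5 would be further along than O1-H1 at the transition state does not hold: at the transition state, C4-C5 and O1-H1 are about equally far along.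

B: And the forming bond, and the whole picture?

A: C6-H1 has made 47% of its change in bond order at the transition state. On average the three forming and breaking bonds stand at 52% of their change in bond order, and the transition state is central.

B: Does the hydrogen carry much charge?

A: The calculation shows H1 with a charge of 0.34 e in the reactant and H1 with a charge of 0.27 e at the transition state.

B: How high is the barrier, then?

A: The climb comes out as a 39.2 kcal/mol barrier above the reactant. Against that number, the blind forecast of 42.0 kcal/mol for the barrier lies 2.8 kcal/mol over the calculated value.

B: How do the two sides compare?

A: The two sides differ by a reaction energy that comes to 5.7 kcal/mol. For the back reaction there is a reverse barrier above the products' complex that comes to 33.5 kcal/mol.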